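`C[Si](C)(C)O[C:5]1=[CH:7][C:4](=O)[C@H:6]1Cl`

The four-membered ring of the reactant is built from C4, C5, C6 and C7. C4 carries the carbonyl oxygen and is bonded to both C6 and C7. C5 carries the trimethylsiloxy group, joined through its oxygen, and shares the ring double bond with C7. C6 carries the chlorine and one hydrogen; it is the one saturated carbon of the ring, and a stereocentre is drawn there. C7 carries a single hydrogen and stands between C4 and C5.

The step as drawn is `C[Si](C)(C)O[C:5]1=[CH:7][C:4](=O)[C@H:6]1Cl>>C[Si](C)(C)O/[C:5]([CH:7]=[C:4]=O)=[CH:6]/Cl`. As drawn, from left to right, this step is an electrocyclic ring opening of a cyclobutenone to a vinylketene. Comparing the two sides, C4-C6 breaks, C4-C7 rises to a double bond, C5-C6 rises to a double bond and C7-C5 drops to a single bond. The chlorine stands on one end of the bond that breaks, and the siloxy oxygen stands on C5, the ring neighbour of that end. C4 keeps its oxygen and becomes the central carbon of the ketene unit. The ring is gone on the right-hand side, and an open chain of four carbons remains.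

From these structures one would expect the reaction to pass through a single transition state. The forecaster reasoned that the siloxy oxygen on C5 would donate into the developing conjugated system. That donation should stabilise the transition state and should push electron density toward C4 as the ring bond stretches. The forecaster mistakenly expected the chlorine on C6 to rotate outward, which would avoid repulsion between its lone pairs and the breaking bond; in the step as drawn it rotates inward, ending cis to C7. On the forecaster's premise, both features should lower the barrier. The forecaster argued that the ketene would not be strongly stabilised, so the step should lie close to thermoneutral and the two features should not remove the barrier. Because the step would be neither strongly exothermic nor strongly endothermic, the forecaster concluded that the transition state should be central, roughly midway between the stretched ring and the ketene. A single smooth stage should carry the reaction, with no intermediate and no shoulder along the way.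

The distance to watch along the path is C4-C6, the one ring bond that breaks. Two conventions apply from here on. The level is B3LYP-D3(BJ)/def2-SVP in the gas phase and the energies are given in electronic energy, unless something else is named; a barrier is counted from the minimum at the reactant end of the path. The bond orders are of Wiberg's kind, in the IAO basis and the charges are IAO charges.

Partway up the climb, the atoms to look at are C4 and C6. 28% into the stretch of the path in which the bonds change, the electronic energy at B3LYP-D3(BJ)/def2-SVP in the gas phase stands at 22.9 kcal/mol above the minimum at the reactant end of the path; C4-C6 is 1.90 Å long (bond order 0.66). How far apart are the same two atoms at the top of the climb, and what bond order remains between them there? 57% into that stretch the energy stands at 30.1 kcal/mol; C4-C6 is 2.18 Å long (bond order 0.37). The point at 57% of that stretch is not the path's end: its energy stands 27.9 kcal/mol above the minimum at the product end of the path. The step has a 2.2 kcal/mol reaction energy in electronic energy between the minima at the two ends of the path at B3LYP-D3(BJ)/def2-SVP in the gas phase.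

Where on the stretch does the top of the climb stand? The transition state comes at 57% of the stretch of the path in which the bonds change. The breaking bond has its own midpoint to compare with that position. C4-C6 reaches half of its change at 47% of that stretch. As for the position of the saddle point, the blind forecast that the transition state would be central does not hold: judged by how far the bond changes have come, the transition state is late.

How high is the top of the climb? The climb comes out as a barrier of 30.1 kcal/mol in electronic energy above the minimum at the reactant end of the path at B3LYP-D3(BJ)/def2-SVP in the gas phase. Beside it stands a barrier of 33.3 kcal/mol in electronic energy above the minimum at the reactant end of the path at ωB97M-V/def2-TZVP//B3LYP-D3(BJ)/def2-SVP in the gas phase. The blind forecast of 27.0 kcal/mol for the barrier in electronic energy above the minimum at the reactant end of the path at B3LYP-D3(BJ)/def2-SVP in the gas phase lies 3.1 kcal/mol under the calculated value.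

How many stages does the path run through? The blind forecast that the path would run in one stage holds: along the path the bonds change in one stage.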